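Groups on the reacting atoms in `COC(=O)c1cccc(-[c:5]2[n:7][s:3][c:4](=O)[o:1]2)c1>>COC(=O)c1cccc([C:5]#[N+:7][S-:3])c1.O=[C:4]=[O:1]`: C5 carries the benzene ring, whose methyl ester group stands meta to it, and C4 carries an exocyclic oxygen as a carbonyl. The step drawn here, read from left to right, is a loss of carbon dioxide from a 1,3,4-oxathiazol-2-one to a nitrile sulfide.

The reactant is a single molecule, built around a five-membered ring with one oxygen, one sulfur, one nitrogen and two carbons. Going round the ring: C5, N7, S3, C4, O1, and back to C5. C5 is bonded to N7, to O1 and, outside the ring, to a benzene carbon. N7 sits between C5 and S3. S3 sits between N7 and C4. C4 is bonded to S3, to O1 and to its carbonyl oxygen. The reactant as drawn has no formal charges. The ester group carries no labelled atom and is drawn the same on both sides.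

Two bonds break: C5-O1 and S3-C4. The ring opens at two places and falls into two fragments. One fragment is O1, C4 and the carbonyl oxygen. The other is C5, N7 and S3 with the benzene ring still attached. The nitrogen-sulfur link stays in place as a single bond.

C4-O1 rises to a double bond, and C4 now bears two double bonds to oxygen in the carbon dioxide `O=C=O`. C5-N7 rises to a triple bond in the nitrile sulfide `COC(=O)c1cccc([C:5]#[N+:7][S-:3])c1`, where N7 bears a formal plus charge and S3, now terminal, a formal minus charge.

Barriers from the reactant at its lowest located minimum, in electronic energy, in the gas phase, on geometries optimised at B3LYP-D3(BJ)/def2-SVP. This step's barrier is 34.3 kcal/mol at B3LYP-D3(BJ)/def2-SVP and 42.0 kcal/mol at ωB97M-V/def2-TZVP: it moves by +7.7 kcal/mol. In its class, 97 steps computed alike, the same change comes to +7.5 kcal/mol in the median and to between +6.5 kcal/mol and +8.0 kcal/mol in eight of ten: this step lies inside that span. For a next step of this class computed alike: add the class's median to the barrier at B3LYP-D3(BJ)/def2-SVP and allow for 1.0 kcal/mol: so near the sum came to the barrier at ωB97M-V/def2-TZVP in eight of ten or more of these steps. For this step too the sum came within the allowance: 41.8 kcal/mol, 0.2 kcal/mol from its barrier at ωB97M-V/def2-TZVP.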